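At the reactant end of the path stands one molecule, `C[C:9](C(C(F)(F)F)C(F)(F)F)([CH3:3])[N+:5](C)(C)[O-:1]`. Take nothing on trust and read it atom by atom. N5 bears a formal positive charge and O1 a formal negative one; the two are bonded, and N5 also holds two methyl groups. C9 joins N5 to three carbons: a methyl carbon, C3, which carries H3; a second methyl carbon; and a carbon with two trifluoromethyl groups.

The step as drawn runs `C[C:9](C(C(F)(F)F)C(F)(F)F)([CH3:3])[N+:5](C)(C)[O-:1]>>C[C:9](C(C(F)(F)F)C(F)(F)F)=[CH2:3].C[N:5](C)[OH:1]`. As drawn, from left to right, this step is a Cope elimination. Read off the two sides, H3-O1 forms, H3-C3 breaks and C9-N5 breaks, while C3-C9 rises to a double bond. One side holds a single molecule; the other holds two, `C=C(C)C(C(F)(F)F)C(F)(F)F` and `C[N:5](C)[OH:1]`. The carbon with the two trifluoromethyl groups stands outside the drawn changes, and so do the methyl groups on N5. The drawing leaves open where the energy peaks, how high it stands, and whether the bonds go one by one.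

The bond orders are of Wiberg's kind, in the IAO basis. One convention for the energies: unless the sentence names something else, read every energy as electronic energy at B3LYP-D3(BJ)/def2-SVP in the gas phase and every barrier as measured from the minimum at the reactant end of the path.

What are the distances at H3, and the length of C9-N5, at the opening point of the stretch? Once 1% of the stretch of the path in which the bonds change lies behind, the electronic energy at B3LYP-D3(BJ)/def2-SVP in the gas phase has come to 1.3 kcal/mol above the minimum at the reactant end of the path; H3-O1 measures 1.94 Å (bond order 0.05), H3-C3 measures 1.10 Å (0.89), C9-N5 measures 1.85 Å (0.66).

Next, the top of the barrier for the passage of H3 from C3 to O1. Where on the stretch does it lie? The transition state is reached at 44% of the stretch of the path in which the bonds change. How high does it stand? The path has a 5.2 kcal/mol barrier in electronic energy above the minimum at the reactant end of the path at B3LYP-D3(BJ)/def2-SVP in the gas phase. Right beside it stands a 14.6 kcal/mol barrier in electronic energy above the minimum at the reactant end of the path at ωB97M-V/def2-TZVP//B3LYP-D3(BJ)/def2-SVP in the gas phase.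

How far have the bond changes come at that saddle point? Judged by how far the bond changes have come at the transition state, 42% on average (under 40% early, over 60% late), the transition state is central; the per cent of the stretch says where it lies on the way, which is another measure. Has H3-C3 got ahead of H3-O1 there? H3-C3 and H3-O1 are about equally far along at the transition state. Do these two bonds change one after the other along the path, or together? Along the path H3-C3 and H3-O1 change together. And by what point has C9, the carbon that parts from N5, gone through the middle of the change in C9-N5? C9-N5 has made half of its change by 42% of the stretch of the path in which the bonds change. The path runs in one stage.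

What do H3-O1, H3-C3 and C9-N5 measure close to the end of the stretch? Once 99% of the stretch of the path in which the bonds change lies behind, the electronic energy at B3LYP-D3(BJ)/def2-SVP in the gas phase has come to 12.8 kcal/mol below the minimum at the reactant end of the path; H3-O1 measures 0.98 Å (bond order 0.81), H3-C3 measures 1.97 Å (0.06), C9-N5 measures 2.76 Å (0.04).

At 99% of that stretch the path is not yet at its end: the energy there lies 8.6 kcal/mol above the minimum at the product end of the path. The calculation gives a reaction energy that comes to -21.4 kcal/mol in electronic energy between the minima at the two ends of the path at B3LYP-D3(BJ)/def2-SVP in the gas phase.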